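`c1ccc([C:3]#[N+:4][S-:2])cc1.CCO[C:5]#[CH:9]>>CCO[c:5]1[c:3](-c2ccccc2)[n:4][s:2][cH:9]1`

`c1ccc([C:3]#[N+:4][S-:2])cc1.COC[C:5]#[CH:9]>>COC[c:5]1[c:3](-c2ccccc2)[n:4][s:2][cH:9]1`

Read from left to right, both reactions drawn here are of one class: each is a 1,3-dipolar cycloaddition of a nitrile sulfide to an alkyne.

The single change between the two structures is the group on C5. In the ethoxy member, C5 carries an ethoxy group, attached through its oxygen. In the methoxymethyl member, C5 carries a methoxymethyl group, attached through its methylene carbon, and the oxygen sits on that methylene carbon. Everything else is common to the pair. One partner is benzonitrile sulfide: a phenyl group on C3, a triple bond C3-N4, a formal plus charge on N4 and a formal minus charge on S2. The other partner is a terminal alkyne with the triple bond C5-C9, and C9 carries one hydrogen. Two bonds form in each reaction: C3-C5 and S2-C9. No bond breaks as drawn; C3-N4 and C5-C9 stop being triple bonds and become bonds of the new ring. Note for later: the changed group sits directly on C5, an atom that gains a bond. The products are uncharged five-membered rings, isothiazoles. Reading round the ring gives S2, N4, C3, C5, C9 and back to S2, with phenyl on C3, the varied group on C5 and the hydrogen on C9.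

One set of geometries, from B3LYP-D3(BJ)/def2-SVP, serves both levels; two barriers that lie 1.0 kcal/mol or less apart count as too close to call; either member's barrier starts from the separated molecules; the kind of energy and the medium stay the same throughout: electronic energy, in the gas phase.

The ethoxy member comes to a barrier of 15.1 kcal/mol at M06-2X/def2-TZVP, the methoxymethyl member to one of 12.9 kcal/mol; the methoxymethyl member's is the lower by 2.2 kcal/mol.

At ωB97M-V/def2-TZVP the calculation gives 12.7 kcal/mol for the ethoxy member and 10.8 kcal/mol for the methoxymethyl member: the methoxymethyl member has the lower barrier, by 1.9 kcal/mol.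

The ethoxy member's barrier moves by -2.4 kcal/mol from M06-2X/def2-TZVP to ωB97M-V/def2-TZVP, the methoxymethyl member's by -2.1 kcal/mol; the gap between the two, counted as the methoxymethyl member's barrier less the ethoxy member's, changes from -2.2 kcal/mol to -1.9 kcal/mol, by 0.3 kcal/mol.

Taking the counted pairs of the class together, 434 pairs of 325 reactions, a gap moves by 0.1 kcal/mol in the median where a barrier moves by 2.0 kcal/mol (sizes alone), and by 0.4 kcal/mol or less in eight pairs of ten; the order that is called at M06-2X/def2-TZVP, in 162 pairs, stands at ωB97M-V/def2-TZVP in 135, is turned round in none and is too close to call in 27; this pair is among those counted.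

As for a further pair of this class, the estimate of the gap at ωB97M-V/def2-TZVP is the gap at M06-2X/def2-TZVP, to within 0.4 kcal/mol in eight cases of ten; the barriers themselves move at least twice as far: 2.0 kcal/mol in the median against 0.1 kcal/mol; these numbers leave aside how near either level comes to the truth.

Worked on this pair: a move of 0.3 kcal/mol, within the allowance of 0.4 kcal/mol; and the order stands: the lower barrier is the methoxymethyl member's at M06-2X/def2-TZVP and at ωB97M-V/def2-TZVP.

How often such an estimate holds was counted on some computed cases of the class; for further cases it may hold less often.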